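The forecaster's first thought, as we draw the two reactants on the board, would be that this step should cost a great deal. Here are the structures: `C=[N:9][N:5](C)C` and `N/[CH:4]=[CH:7]\N`, giving `C=[N:9][CH:4](N)[CH:7](N)[N:5](C)C`. Reading them as drawn, N5 carries two methyl groups and is bonded to N9, and N9 is doubly bonded to a methylene carbon. C4 and C7 are the two carbons of the alkene, each with an amino group. In the product the N9-C4 bond forms, the N5-C7 bond forms, and the N5-N9 bond breaks. The reacting atoms make a ring of four at the saddle point.

Now the reasoning from the structures alone. The forecaster reasoned that a four-centre exchange on the alkene should be orbitally awkward. It reasoned that the two amino groups should make the alkene carbons nucleophilic. The forecaster thought of N9 as the electrophilic nitrogen and of N5 as the leaving side of the nitrogen-nitrogen bond. From that it expected electron flow from carbon into N9, with the contact at N5 expected to be the weaker one. The forecaster argued that the resulting separation of charge would find poor support in the gas phase, and that squeezing four atoms into a small ring would add to the cost. On the geometry, it guessed unequal distances for the two new bonds, with N9-C4 expected to be the shorter and N5-C7 the longer. The forecaster pictured the nitrogen-nitrogen bond as stretched but present, so it expected a central transition state.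

The energies are electronic energies at B3LYP-D3/TZVP in the gas phase, each side as the set optimised it, each molecule on its own: the energies and the saddle point come from the RGD1 data set, which assigned the saddle point to this reaction with a trained classifier and reports no path followed from it at a DFT level. Ours are the bond orders (Wiberg, IAO basis) and the IAO charges, at B3LYP-D3(BJ)/def2-SVP on the set's geometries.

Let us take the geometry one bond at a time. For the contact at the dimethylamino nitrogen, the optimised saddle point has an N5-C7 distance of 2.02 Å at the transition state. On that distance, the forecast of 2.30 Å for N5-C7 is 0.28 Å longer than the calculated value. We turn to the other new bond, where the structure shows an N9-C4 distance of 1.61 Å. The forecast of 1.95 Å for N9-C4 is 0.34 Å longer than the calculated value. The bond that breaks appears with an N5-N9 distance of 1.47 Å.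

How far has each bond changed in this one picture? In terms of bond order, N9-C4 has made 79% of its change in bond order, and N5-C7 has made 37% of its change in bond order. For the nitrogen-nitrogen bond, N5-N9 has made 23% of its change in bond order. The former double bond of the alkene appears with a C7-C4 bond order of 1.03. Averaging is the next thing we write down: on average the three forming and breaking bonds stand at 46% of their change in bond order. As to where the saddle point stands between the two sides, the blind forecast that the transition state would be central holds: the transition state is central.

Now the energies, which we have kept for the bottom of the board. The calculation gives a reaction energy of -26.8 kcal/mol. For the way back we note a reverse barrier above the product that comes to 88.6 kcal/mol. In the forward direction the saddle point means a 61.8 kcal/mol barrier above the separate reactants. Concerning this height, the blind forecast of 48.0 kcal/mol for the barrier lies 13.8 kcal/mol under the calculated value.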